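Start with the drawing. The acetyl member is `C/[N+:6]([CH2-:7])=[CH:9]\[C:3](C)=O.c1cc([C:8]#[CH:2])co1>>C[N:6]1[CH2:7][C:8](c2ccoc2)=[CH:2][C@H:9]1[C:3](C)=O`, and the ethyl member is `CC/[CH:9]=[N+:6](\C)[CH2-:7].c1cc([C:8]#[CH:2])co1>>CC[C@@H:9]1[N:6](C)[CH2:7][C:8](c2ccoc2)=[CH:2]1`. In both, C7 is a bare methylene end with a formal negative charge. N6 has a formal positive charge, carries a methyl group and is double-bonded to C9. The alkyne `[CH:2]#[C:8]c1ccoc1` has a furyl ring on C8 and a hydrogen on C2. Two bonds form, C9-C2 and C7-C8, and a five-membered ring closes through N6. The one change sits directly on C9, an atom that gains a bond: an acetyl group in one member, an ethyl group in the other.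

The forecaster reasoned that the acetyl group would withdraw electron density from the ylide by conjugation. It reasoned that this ylide would have a better orbital match with the furyl alkyne. The forecaster pictured the ethyl group as offering weak inductive donation and no such stabilization. Distortion costs should be similar in both members, so that the electronic difference should dominate. The forecaster expected the acetyl member to have the lower barrier, and it guessed a size for that gap.

Unless something else is named, barriers are counted from the separated molecules and given in electronic energy, in the gas phase, at ωB97M-V/def2-TZVP//B3LYP-D3(BJ)/def2-SVP. The blind forecast that the acetyl member would have the lower barrier does not hold: the barrier in electronic energy above the separated molecules at ωB97M-V/def2-TZVP//B3LYP-D3(BJ)/def2-SVP in the gas phase for the acetyl member, 5.6 kcal/mol, is higher than that for the ethyl member, -1.7 kcal/mol. The blind forecast of 3.0 kcal/mol for the gap by which the acetyl member would lie below the other, both barriers taken in electronic energy above the separated molecules at ωB97M-V/def2-TZVP//B3LYP-D3(BJ)/def2-SVP in the gas phase, came out 10.3 kcal/mol too large.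

Set side by side in the calculation, the barrier in electronic energy above the separated molecules at ωB97M-V/def2-TZVP//B3LYP-D3(BJ)/def2-SVP in the gas phase of the ethyl member lies 7.3 kcal/mol below that of the acetyl member. From the method used for the geometries, the barrier in electronic energy above the separated molecules at B3LYP-D3(BJ)/def2-SVP in the gas phase for the acetyl member, 3.1 kcal/mol, is higher than that for the ethyl member, -4.0 kcal/mol.

Now the transition states. Start at C9, the atom that carries the changed group. C9-C2 at the transition state of the ethyl member, 2.50 Å, is longer than that bond at the transition state of the acetyl member, 2.40 Å. The other new bond is C7-C8, at the methylene end. C7-C8 at the transition state of the ethyl member, 2.68 Å, is longer than that bond at the transition state of the acetyl member, 2.36 Å. Within the acetyl member, C7-C8 at the transition state of the acetyl member, 2.36 Å, is shorter than C9-C2, 2.40 Å. Within the ethyl member, C7-C8 at the transition state of the ethyl member, 2.68 Å, is longer than C9-C2, 2.50 Å.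

How far have the two bonds come at that point? The bond orders are of Wiberg's kind, in the IAO basis, at B3LYP-D3(BJ)/def2-SVP. The mean share of their change in bond order that the two forming bonds have made at the transition state of the ethyl member, 16%, is smaller than that at the transition state of the acetyl member, 25%. The transition state is early in both members. At the transition state of the acetyl member, C7-C8 and C9-C2 are about equally far along.

How evenly do they change? The synchronicity at the transition state of the acetyl member, 0.98, is larger than that at the transition state of the ethyl member, 0.87.

Where does the step end? The reaction energy in electronic energy between the separate, relaxed molecules of the two sides at ωB97M-V/def2-TZVP//B3LYP-D3(BJ)/def2-SVP in the gas phase for the ethyl member, -93.3 kcal/mol, is lower than that for the acetyl member, -76.3 kcal/mol.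

Which distance at the transition state goes with the barrier in this pair?

In this pair the lower barrier in electronic energy above the separated molecules at ωB97M-V/def2-TZVP//B3LYP-D3(BJ)/def2-SVP in the gas phase goes with the longer C7-C8 distance at the transition state.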